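`CC[C:7]#[N+:4][CH2-:9].C/[CH:5]=[CH:6]/C=O>>CC[C:7]1=[N:4][CH2:9][C@H:6](C=O)[C@H:5]1C`

`[CH:7]#[N+:4][CH2-:9].C/[CH:5]=[CH:6]/C=O>>C[C@@H:5]1[CH:7]=[N:4][CH2:9][C@H:6]1C=O`

The two reactions shown share their class: either one, taken from left to right as drawn, is a 1,3-dipolar cycloaddition of a nitrile ylide to an alkene.

The ethyl member and the hydrogen member have the same alkene on the left-hand side: an aldehyde whose double bond C5-C6 carries a methyl group on C5 and the aldehyde group on C6. Its partner, in each case, is a nitrile ylide, a chain of three atoms C7, N4 and C9, with a carbon-nitrogen triple bond at the C7 end, a plus charge on N4 and a minus charge on the methylene end C9. The right-hand side of each reaction is one uncharged molecule. That molecule holds a five-membered ring with one nitrogen in it. The ring runs from C7 through N4, C9, C6 and C5 back to C7. Two bonds form: C7-C5 and C9-C6. No link between atoms is gone, but C5-C6 drops to a single bond, and the carbon-nitrogen triple bond is a double bond in the ring. The one group that is changed sits on C7: an ethyl group in the ethyl member, a hydrogen atom in the hydrogen member. C7 is itself an atom whose bonds change. On the left-hand side the group is on the triple-bonded carbon of the ylide; on the right-hand side the group is on the ring carbon that is double-bonded to nitrogen and carries the new bond to C5.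

Neither the kind of energy nor the medium changes: each number is an electronic reaction energy in the gas phase; the four numbers rest on the structures optimised at B3LYP-D3(BJ)/def2-SVP; either member's reaction energy is a difference between the separate, relaxed molecules of the two sides: right-hand side less left-hand side; lower means more negative or less positive, and a lower member is named only where the two differ by more than 1.0 kcal/mol.

The ethyl member's reaction energy at B3LYP-D3(BJ)/def2-SVP amounts to -66.4 kcal/mol, the hydrogen member's to -64.9 kcal/mol: a difference of 1.5 kcal/mol, and the ethyl member lies lower.

At ωB97M-V/def2-TZVP the ethyl member shows a reaction energy of -73.9 kcal/mol, the hydrogen member one of -71.5 kcal/mol; the difference comes to 2.4 kcal/mol, and the lower value belongs to the ethyl member.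

The hydrogen member's reaction energy less the ethyl member's equals the energy of an exchange on paper, in which the hydrogen member's reaction runs forwards and the ethyl member's backwards.

From B3LYP-D3(BJ)/def2-SVP to ωB97M-V/def2-TZVP, -7.5 kcal/mol is the shift of the ethyl member's reaction energy and -6.6 kcal/mol that of the hydrogen member's; the difference reads +1.5 kcal/mol at B3LYP-D3(BJ)/def2-SVP and +2.4 kcal/mol at ωB97M-V/def2-TZVP and so changes by 0.9 kcal/mol.

For 149 pairs from 176 reactions of the class, a pair's difference changes by a median of 0.5 kcal/mol, against 6.7 kcal/mol for a reaction energy alone, both as sizes; in eight pairs out of ten the change is 1.1 kcal/mol or less; a lower member can be named at B3LYP-D3(BJ)/def2-SVP in 115 pairs: at ωB97M-V/def2-TZVP the same member is lower in 108, the other in none, and the call is too close in 7; this pair is part of that count.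

Given a further pair from this class, take the difference as it stands at B3LYP-D3(BJ)/def2-SVP and use that value at ωB97M-V/def2-TZVP: eight pairs out of ten stay within 1.1 kcal/mol; the lower member stays the lower in 108 of 115 pairs that can be ranked; for a single reaction energy the median shift is 6.7 kcal/mol, two times the difference's 0.5 kcal/mol or more; what is measured is the change of level, not the error of either level.

In this pair the difference changes by 0.9 kcal/mol, within the rule's 1.1 kcal/mol; at B3LYP-D3(BJ)/def2-SVP as at ωB97M-V/def2-TZVP, the lower reaction energy belongs to the ethyl member.

How often such an estimate holds was counted on some computed cases of the class; for further cases it may hold less often.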